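How high is the barrier of the step `[C@H]1([C@H](C[C@H](n2c([nH]c(=O)c(C)c2)=O)O1)n1[c:1]([cH:4][n:6]n1)COc1cc2cc(ccc2cc1)OC)CO.[CH3:8]>>O1[C@H](C[C@@H]([C@H]1CO)N1N=[N:6][C@H:4]([CH3:8])[C:1]1COc1ccc2c(cc(OC)cc2)c1)n1cc(c([nH]c1=O)=O)C`, and how long is C4-C8 in the transition state?

The forecaster pictured C4 as a tetrahedral centre in the product, with the unpaired electron on the neighbouring ring carbon C1. What happens here is an addition of a small carbon radical to a carbon of a five-membered aromatic ring.

The ring of the substrate holds C1, C4, N6 and two further nitrogens. C1 bears the methylene group of the naphthyl ether, the ring nitrogen next to C1 bears the sugar, and C4 bears only hydrogen. C4-C8 forms, and C1-C4 and C4-N6 each drop to a single bond.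

The forecaster reasoned that the main cost would be the lost stabilisation of the aromatic ring. It expected that cost to be smaller than in benzene but still significant. It thought the new carbon-carbon sigma bond would repay some of this, and it expected the lone pair of the nitrogen bearing the sugar to stabilise the radical at C1. The group on C1 should have only mild effects. The remote naphthyl ether, the thymine ring and the sugar should have little electronic influence. The forecaster judged the methyl radical to be nearly neutral, and it expected the electron-poor azole carbon to accept it reasonably well. It guessed an electronic barrier similar to or slightly above that for addition to a simple arene. The forecaster reasoned that joining two species into one would lose translational and rotational entropy, and it added that cost to reach a free energy barrier. The forecaster concluded that the transition state should be fairly early since the step would disrupt the ring and be only modestly exothermic, a mistaken argument, as by Hammond's postulate lost aromaticity and lower exothermicity make a transition state later. It expected the forming bond to remain long.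

Numbers mean gas-phase free energy (Grimme's treatment of low modes, at 298 K and 1 atm), measured from the separated molecules. Both geometries and energies were computed with OrbMol v2, which is a neural network potential.

The calculation yields a barrier of 23.2 kcal/mol. The blind forecast of 20.5 kcal/mol for the barrier lies 2.7 kcal/mol under the calculated value. The path was followed from one starting conformer.

The two sides of the step differ by a reaction energy of 3.0 kcal/mol between the isolated, relaxed molecules of the two sides.

Now the geometry. The two ring bonds at C4 show C1-C4 measuring 1.37 Å in the path's first minimum and C4-N6 measuring 1.36 Å in the path's first minimum. Next come C1-C4 measuring 1.40 Å in the transition state and C4-N6 measuring 1.39 Å at the saddle point. Then come C1-C4 measuring 1.49 Å at the product end of the path and C4-N6 measuring 1.48 Å at the end of the path.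

The new bond shows a C4-C8 length of 1.53 Å in the path's last minimum and C4-C8 measuring 2.08 Å at the saddle point. The forecast of 2.25 Å for C4-C8 is 0.17 Å longer than the calculated value. The potential was fitted to ωB97M-V in def2-TZVPD. To match DFT on like steps, the energy of the separated reactants was raised by four tenths of a kcal/mol.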